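Which bonds have to be made and broken in `CC(C)(C)[C:7]#[N+:9][CH2-:5].c1coc([C:2]#[CH:1])n1>>CC(C)(C)[C:7]1=[N:9][CH2:5][CH:1]=[C:2]1c1ncco1`?

As drawn, from left to right, this step is a 1,3-dipolar cycloaddition of a nitrile ylide to an alkyne.

C7-C2 and C5-C1 are the two new bonds of the product side, and no bond breaks as drawn.

What does the nitrile ylide bring to these bonds? A tert-butyl group sits on C7, and C7 is triple-bonded to N9. N9 carries the methylene end C5. The formal plus charge stands on N9, the formal minus charge on C5.

And the alkyne? Its terminal carbon C1 bears one hydrogen. C2 bears an oxazole ring, attached through the ring carbon between oxygen and nitrogen.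

What stands on the right of the arrow? The product is one neutral molecule with a new ring of five members, four carbons and one nitrogen. In it, C7 carries the tert-butyl group and a double bond to N9. C5 is a methylene group between N9 and C1, C1 bears one hydrogen, and C2 carries the oxazole ring. C2-C1 is a double bond on this side, where the alkyne has a triple bond.

Each reaction energy is taken between the separate, relaxed molecules of the two sides; only the level of the energy changes: the geometries are those of B3LYP-D3(BJ)/def2-SVP; all energies are electronic energies in the gas phase.

This step's reaction energy is -88.5 kcal/mol at B3LYP/def2-SVP and -97.1 kcal/mol at B3LYP-D3(BJ)/def2-SVP; the shift is -8.6 kcal/mol.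

Among the 296 steps counted for this class, the median shift is -7.3 kcal/mol and eight of ten fall between -9.4 kcal/mol and -5.8 kcal/mol; among those counted, this step lies inside that span.

For a further step in this class, the class's rule gives its reaction energy at B3LYP-D3(BJ)/def2-SVP as the one at B3LYP/def2-SVP less 7.3 kcal/mol, with a margin of 2.1 kcal/mol, as far as that span reaches from the median; what the margin covers is the shift's spread among the counted steps, not the error of either level.

For this step the rule yields -88.5 kcal/mol less 7.3 kcal/mol, that is -95.8 kcal/mol, where B3LYP-D3(BJ)/def2-SVP gives -97.1 kcal/mol, a gap of 1.3 kcal/mol, inside the margin.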